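How do I read this reaction from its structures, and what do I make of its barrier?

Take the drawing as it stands: `COc1ccc([C:2]#[N+:6][CH2-:9])cc1.CC[C:4]#[CH:3]>>CC[C:4]1=[CH:3][C:2](c2ccc(OC)cc2)=[N:6][CH2:9]1`. The step drawn here, read from left to right, is a 1,3-dipolar cycloaddition of a nitrile ylide to an alkyne.

Start with the groups on the reacting atoms. In the ylide, C2 carries a benzene ring, and that ring has a methoxy group para to C2. C2 is joined by a triple bond to N6, which bears the formal positive charge. N6 is joined by a single bond to C9, a methylene end that bears two hydrogens and the formal negative charge. So C2, N6 and C9 make a chain of three atoms, with an aryl group at one end and only hydrogens at the other.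

The alkyne has two reacting atoms, with a triple bond between them. C3 is the terminal carbon and bears one hydrogen. C4 is the internal carbon and bears an ethyl group.

Now pair the ends as the labels pair them. The aryl-bearing end of the chain, C2, is bound to the hydrogen-bearing alkyne carbon, C3: C2-C3 forms. The methylene end, C9, is bound to the ethyl-bearing carbon, C4: C9-C4 forms. The other pairing, C2 with C4, is absent from this drawing. Two bonds form, and C3-C4 drops to a double bond.

The product holds a five-membered ring of C2, C3, C4, C9 and N6, and it carries no formal charge. In it, C2 bears the aryl group and a double bond to N6, C3 keeps its hydrogen, C4 bears the ethyl group and a double bond to C3, and C9 is a methylene group between C4 and N6.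

In this class two molecules meet at the saddle point; level, geometries and harmonic frequencies: B3LYP-D3(BJ)/def2-SVP, gas phase; both barriers count from the separated molecules. The energy that vibrations keep at absolute zero, the zero-point energy, differs between starting point and saddle point: that difference is added. This reaction's barrier: 7.2 kcal/mol in electronic energy, 7.8 kcal/mol with zero-point energy; the correction is +0.6 kcal/mol. 31 reactions counted for the class: a median correction of +0.7 kcal/mol, four in five between +0.4 kcal/mol and +1.1 kcal/mol. For a further reaction of the class: its electronic barrier plus 0.7 kcal/mol, margin 0.4 kcal/mol: enough in at least four of five counted reactions. Here: 7.9 kcal/mol by the sum, 7.8 kcal/mol by the calculation: 0.1 kcal/mol apart, inside the margin.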